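In `C[CH:3]=[C:6]=O.ClC=[C:8]=[O:2]>>C[C@H:3]1[C:6](=O)[O:2]/[C:8]1=C\Cl`, C3-C8 forms and C6-O2 forms, while C3-C6 drops to a single bond and C8-O2 drops to a single bond. As drawn, from left to right, this step is a [2+2] cycloaddition of two ketenes to a 4-alkylidene beta-lactone (the diketene type). The molecule on the left, `C[CH:3]=[C:6]=O`, is methylketene. Its C3 carries a methyl group and one hydrogen and is doubly bonded to C6, the central carbon of the ketene unit, which also carries a doubly bonded oxygen. The second molecule, `[O:2]=[C:8]=CCl`, is chloroketene. Its central carbon is C8, doubly bonded on one side to O2 and on the other to an unlabelled carbon that carries a chlorine and one hydrogen. Each ketene thus offers two adjacent double bonds, and the drawing engages one from each molecule: the carbon-carbon double bond of methylketene and the carbon-oxygen double bond of chloroketene. The double bond from C6 to its oxygen appears on both sides of the arrow, and so does the double bond from C8 to the chlorine-bearing carbon. The product, `C[C@H:3]1[C:6](=O)[O:2]/[C:8]1=C\Cl`, contains a new four-membered ring made of three carbons and one oxygen. In it, C3 is a stereocentre bearing the methyl group and its hydrogen, C6 is the lactone carbonyl carbon, O2 is the ring oxygen, and C8 bears the exocyclic double bond, drawn with a defined geometry. Barriers from the separated molecules, in electronic energy, in the gas phase, on geometries optimised at B3LYP-D3(BJ)/def2-SVP. This step's barrier is 11.8 kcal/mol at M06-2X/def2-TZVP and 11.4 kcal/mol at ωB97M-V/def2-TZVP: it moves by -0.4 kcal/mol. In its class, 266 steps computed alike, the same change comes to -0.9 kcal/mol in the median and to between -1.8 kcal/mol and -0.3 kcal/mol in eight of ten: this step lies inside that span. In eight of ten or more of these steps the class's median, added to the barrier at M06-2X/def2-TZVP, gave the barrier at ωB97M-V/def2-TZVP to within 0.9 kcal/mol: on a next step of the class computed alike allow for that much. On this step itself 11.8 kcal/mol with the median added gives 10.9 kcal/mol, 0.5 kcal/mol from the 11.4 kcal/mol at ωB97M-V/def2-TZVP: within that allowance.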